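The forecaster thought first of a ring closure in which the furan would lend its four carbons and the nitroalkene its two. Let us draw what it saw. Partner A is `N#C[c:9]1[cH:4][cH:8]o[cH:6]1`, which bears C4, C6, C8 and C9, and partner B is `C/[CH:3]=[CH:2]/[N+](=O)[O-]`, which bears C2 and C3. In partner A the ring oxygen sits between C6 and C8, the cyano group stands on C9, and C9 is the neighbour of C6. In partner B the nitro group stands on C2 and the methyl group on C3. The product is `C[C@H:3]1[C@H:2]([N+](=O)[O-])[C@H:6]2O[C@@H:8]1[CH:4]=[C:9]2C#N`, an oxygen-bridged bicycle. Two new bonds are needed for it: C8-C3 forms and C6-C2 forms. In the drawing C4-C9 rises to a double bond, while C8-C4, C9-C6 and C3-C2 each drop to a single bond. We also note that the reacting atoms form a ring of six atoms and that the arrangement is endo.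

Now the reasoning that went with the drawing. The forecaster reasoned that the nitro group would make the alkene electrophilic, and that this would be felt above all at C3. It reasoned that C6 would be drained by the cyano group next door, so that C8 should be the carbon best able to attack. From this the forecaster expected the C8-C3 contact to be short at the saddle point and the C6-C2 contact to be long. On the barrier the forecaster argued that the furan would give up its ring conjugation while two molecules have to be brought to one place. It thought that the cyano group and the methyl group would each add to the cost. With one contact short, the other long and the ring not yet in its final form, the forecaster judged that the saddle point should lie midway along the path.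

We turn to the calculation and take the geometry before anything else. The optimised saddle point has a C8-C3 distance of 2.02 Å at the transition state. On this contact, the forecast of 2.15 Å for C8-C3 is 0.13 Å longer than the calculated value and counts as a hit. The other contact comes out as a C6-C2 distance of 2.20 Å. The forecast of 2.60 Å for C6-C2 is 0.40 Å longer than the calculated value. For reference, the finished bicycle shows a C8-C3 distance of 1.57 Å at the product end of the path and a C6-C2 distance of 1.57 Å.

Lengths are one measure, and bond orders are another. A word on definitions belongs on the board: by bond order is meant the Wiberg bond order in the IAO basis, by charge the IAO charge, at B3LYP-D3(BJ)/def2-SVP. At the two new contacts we find C8-C3 with a bond order of 0.49 at the transition state and C6-C2 with a bond order of 0.38. Within partner A the computed values are C4-C9 with a bond order of 1.48, C8-C4 with a bond order of 1.27 and C9-C6 with a bond order of 1.24. The alkene of partner B appears as C3-C2 with a bond order of 1.34. How far along is each new bond on its own scale? C8-C3 has made 52% of its change in bond order, and C6-C2 has made 41% of its change in bond order. As a single figure, on average the two forming bonds stand at 46% of their change in bond order. As to the course of the path, along the path the bonds change in one stage. Where the saddle point lies is the next question, and the blind forecast that the transition state would be central holds: the saddle point is central.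

What remains is the height. Before we write an energy we fix the convention: the level is ωB97M-V/def2-TZVP//B3LYP-D3(BJ)/def2-SVP in the gas phase and the energies are given in free energy (harmonic, 1 atm), unless something else is named; a barrier is counted from the separated molecules. The product side is placed by a reaction energy of 5.2 kcal/mol in free energy (harmonic, 1 atm) between the separate, relaxed molecules of the two sides at ωB97M-V/def2-TZVP//B3LYP-D3(BJ)/def2-SVP in the gas phase. For the climb itself the calculation finds a 36.3 kcal/mol barrier in free energy (harmonic, 1 atm) above the separated molecules at ωB97M-V/def2-TZVP//B3LYP-D3(BJ)/def2-SVP in the gas phase. Regarding that height, the blind forecast of 31.0 kcal/mol for the barrier in free energy (harmonic, 1 atm) above the separated molecules at ωB97M-V/def2-TZVP//B3LYP-D3(BJ)/def2-SVP in the gas phase lies 5.3 kcal/mol under the calculated value.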